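What did the forecaster have? It could see two structures, the bonds that change, the level, the medium and the question. It could see no number from the calculation. I start where it started, with the drawings.

Partner A is `[CH2:1]=[O:2]`, which bears C1 and O2, and partner B is `C=[CH:3][O:7]C(C)O`, which bears C3 and O7. C1-O7 forms and C3-O2 forms. C3-O7 breaks, and C1-O2 drops to a single bond. So the vinyl group leaves O7 for O2, and C1 ends up as a methylene bridge between the two oxygens. The four atoms C1, O2, C3 and O7 make up the ring of the transition state. The double bond of the vinyl group stays as drawn.

Now the reasoning from those drawings. The forecaster reasoned that this closed ring would give poor orbital overlap. It argued that conjugation would strengthen the bond from O7 to the vinylic carbon. That bond should resist cleavage. The forecaster inferred its barrier from these two obstacles. It thought that C1 would be a good electrophile and O7 a reasonable nucleophile. It reasoned that C1-O7 would be the easier bond to form, so it expected that bond to be advanced at the transition state. It expected C3-O7 to be stretched but still present. The forecaster expected C1-O7 to end somewhat longer than C3-O7. It concluded that the transition state would be central.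

I turn to the calculation and take the geometry first, one bond at a time. The optimised saddle point has C1-O7 at 1.56 Å at the transition state, and the forecast of 1.90 Å for C1-O7 was 0.34 Å too long. The product end of the path has C1-O7 at 1.38 Å at the product end of the path.

Now the bond that breaks. The path opens with C3-O7 at 1.35 Å at the reactant end of the path. Then comes C3-O7 at 1.67 Å at the transition state, and the forecast of 1.85 Å for C3-O7 was 0.18 Å too long. The guess that C1-O7 would be longer than C3-O7 does not hold: C1-O7 is the shorter of the two at the transition state. The other forming bond has C3-O2 at 1.86 Å, and the product end has C3-O2 at 1.37 Å at the product end of the path.

Next I need a scale. By bond order is meant the Wiberg bond order in the IAO basis, by charge the IAO charge, at B3LYP-D3(BJ)/def2-SVP. How far has each bond come? C1-O7 has made 71% of its change in bond order at the transition state. C3-O7 has made 43% of its change in bond order, and C3-O2 has made 42% of its change in bond order. On average the three forming and breaking bonds stand at 52% of their change in bond order. The blind forecast that the transition state would be central holds: this is a central transition state. Along the path the bonds change in one stage.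

I follow the charge next. Partner B has given up 0.16 e of charge at the transition state, and partner A has taken up 0.16 e of charge at the transition state. Among the frontier orbitals, the gap from the HOMO of partner A to the LUMO of partner B at B3LYP-D3(BJ)/def2-SVP, 8.1 eV, is larger than the gap from the HOMO of partner B to the LUMO of partner A at B3LYP-D3(BJ)/def2-SVP, 5.2 eV.

Now the energy. Energies are given in electronic energy at M06-2X/def2-TZVP//B3LYP-D3(BJ)/def2-SVP in the gas phase, unless something else is named, and a barrier is counted from the complex of the two partners. What do the two partners pay to reach their shapes? Partner A needs 20.3 kcal/mol of electronic energy to distort partner A into its transition-state shape at B3LYP-D3(BJ)/def2-SVP in the gas phase. Partner B needs 40.9 kcal/mol of electronic energy to distort partner B into its transition-state shape at B3LYP-D3(BJ)/def2-SVP in the gas phase. The contact between them brings an electronic interaction energy of -3.6 kcal/mol between the two distorted partners at the transition state at B3LYP-D3(BJ)/def2-SVP in the gas phase. The step as a whole has a reaction energy in electronic energy between the minima at the two ends of the path at M06-2X/def2-TZVP//B3LYP-D3(BJ)/def2-SVP in the gas phase that comes to -17.7 kcal/mol.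

That leaves the height of the climb. One figure for it is a barrier in electronic energy above the separated molecules at B3LYP-D3(BJ)/def2-SVP in the gas phase that comes to 57.5 kcal/mol. The other is a barrier in electronic energy above the complex of the two partners at M06-2X/def2-TZVP//B3LYP-D3(BJ)/def2-SVP in the gas phase that comes to 60.5 kcal/mol. The blind forecast of 48.0 kcal/mol for the barrier in electronic energy above the complex of the two partners at M06-2X/def2-TZVP//B3LYP-D3(BJ)/def2-SVP in the gas phase was 12.5 kcal/mol too low.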